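Student: For `C[NH:1][CH2:8][C:6](N)=O.[O:4]=[CH2:3]>>C[N:1]([C:6](N)=O)[CH2:8][O:4][CH3:3]`, how high is the barrier and what does the transition state look like?

Tutor: The forecaster pictured a shift on first seeing the structures: C6 would slide from C8 onto N1 and would bridge both atoms on the way. In the drawn structures, N1-H1 and C8-C6 break, C3-H1, N1-C6 and C8-O4 form, and C3-O4 drops to a single bond. Partner A is `C[NH:1][CH2:8][C:6](N)=O`, which bears N1, H1, C6 and C8, and partner B is `[CH2:3]=[O:4]`, which bears C3 and O4.

The forecaster expected H1 to travel from N1 to C3 in a poorly aligned motion. It thought that C3 would be taking H1 while its oxygen was closing on C8. The forecaster judged that nothing in the structures would stabilise such a bridged arrangement well. Little cyclic electron flow would be there to compensate. The forecaster reasoned that many partial bonds at once would demand a barrier above those of ordinary concerted steps. For the shifting carbon it expected a place roughly equidistant from C8 and N1. The forecaster reasoned that C6 should stay somewhat farther from C8 because that bond would be the stronger one to stretch, a mistaken premise, since C8-C6 is weaker than the amide-type N1-C6 bond of the product. It also thought that nitrogen would be the better acceptor late in the motion. The forecaster concluded that the transition state would be central, with making and breaking evenly balanced.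

Now to the calculation, with one convention for what comes: unless something else is named, an energy here is an electronic energy at ωB97M-V/def2-TZVP on geometries from B3LYP-D3(BJ)/def2-SVP in the gas phase, and a barrier is counted from the separated molecules. Start with the cost of reaching the saddle point. Split by partner, the 113.5 kcal/mol of electronic energy to distort partner A, the 21.3 kcal/mol of electronic energy to distort partner B and the electronic interaction energy of -48.8 kcal/mol between them add up to the barrier of 86.0 kcal/mol in electronic energy above the separated molecules at B3LYP-D3(BJ)/def2-SVP in the gas phase. For this step the calculation arrives at a barrier of 95.2 kcal/mol in electronic energy above the separated molecules at ωB97M-V/def2-TZVP//B3LYP-D3(BJ)/def2-SVP in the gas phase. The blind forecast of 75.0 kcal/mol for the barrier in electronic energy above the separated molecules at ωB97M-V/def2-TZVP//B3LYP-D3(BJ)/def2-SVP in the gas phase came out 20.2 kcal/mol too low.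

What about the shifting carbon? Take N1-C6: against N1-C6 at 1.39 Å at the product end of the path stands N1-C6 at 1.92 Å at the transition state. The forecast of 1.95 Å for N1-C6 came out 0.03 Å too long, which counts as a hit. For the bond that C6 is leaving, C8-C6 at 1.54 Å at the reactant end of the path compares with C8-C6 at 1.82 Å at the transition state. The forecast of 2.05 Å for C8-C6 came out 0.23 Å too long.

And the other atoms? H1 in transit has N1-H1 at 1.58 Å and C3-H1 at 1.21 Å. The remaining contact, from O4 to C8, shows C8-O4 at 2.08 Å.

Which pair of frontier orbitals lies closer? The gap from the HOMO of partner A to the LUMO of partner B at B3LYP-D3(BJ)/def2-SVP, 5.0 eV, is smaller than the gap from the HOMO of partner B to the LUMO of partner A at B3LYP-D3(BJ)/def2-SVP, 8.2 eV. Electrons have moved by the saddle point, and the bond orders are of Wiberg's kind, in the IAO basis and the charges are IAO charges, at B3LYP-D3(BJ)/def2-SVP. Between the molecules, partner A has given up 0.41 e of charge at the transition state and partner B has taken up 0.41 e of charge at the transition state. On C3 the charge runs from a charge of 0.15 e on C3 at the reactant end of the path to a charge of -0.10 e on C3 at the transition state.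

How far has each bond come? Two bonds on their way out can be set side by side: the bond order of C8-C6 at the transition state, 0.47, is larger than that of N1-H1, 0.24. For the hydrogen transfer, N1-H1 has made 73% of its change in bond order at the transition state and C3-H1 has made 71% of its change in bond order. At the transition state, N1-H1 and C3-H1 are about equally far along. Around the shifting carbon and the oxygen, N1-C6 has made 30% of its change in bond order at the transition state, C8-O4 has made 35% of its change in bond order and C8-C6 has made 50% of its change in bond order. Across the step, the several forming and breaking bonds have made 52% of their change in bond order on average. The blind forecast that the transition state would be central holds: this is a central transition state.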